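The step is drawn as `O=C(O[C@@]1(C)C(C=C2C(C1=O)=COC(=C2)[CH:3]=[CH2:4])=O)/C=C/C(C)=C/[C@@H](C)CCCC.[C:5](C1CCCCC1)#[N+:2][O-:7]>>O=C(/C=C/C(C)=C/[C@@H](C)CCCC)O[C@@]1(C(=O)C2C(=CC1=O)C=C(OC=2)[C@@H:3]1[CH2:4][C:5](C2CCCCC2)=[N:2][O:7]1)C`. As drawn, the step is a cycloaddition of a nitrile oxide to a terminal alkene. The substrate is built on two fused six-membered rings. One ring holds a ring oxygen; the other holds two ketone groups and a quaternary carbon with a methyl group and an ester side chain. A vinyl group stands on the oxygen ring, on a carbon next to the ring oxygen. Its inner carbon is C3 and its terminal carbon is C4. In the cyclohexyl nitrile oxide, the cyclohexyl group stands on C5, and C5 is triply bonded to N2. N2 carries a positive formal charge, and O7 on N2 carries a negative one. In the product, C4-C5 and C3-O7 are new bonds. C4-C3 drops to a single bond, and C5-N2 is drawn as a double bond. The product carries a new five-membered ring with one oxygen and one nitrogen atom in it.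

The forecaster had the drawings, the bonds that change, the method and what was asked, and no number. The forecaster reasoned that conjugation of the vinyl group with the ring system should make the alkene more polarisable and lower the barrier somewhat. Next, the forecaster reasoned that the two partners should attract each other before reaction, and that part of this attraction would be lost at the transition state. That loss should raise the barrier, in the forecaster's view. The forecaster expected C4-C5 to be the shorter of the two new contacts at the transition state, since C4 should have the largest orbital coefficient at the alkene terminus. The forecaster reasoned that C3 could hold developing charge through delocalisation into the ring, and it expected C3-O7 to be the longer contact.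

The source of both geometries and energies is OrbMol v2, a neural network potential. The potential was fitted to ωB97M-V with def2-TZVPD. Energies and geometries both include a correction from a small network taught on related steps at the potential's target DFT level. For the energies, barriers are counted from the partners' complex, in gas-phase electronic energy. How large is the barrier? The calculation arrives at a barrier of 23.0 kcal/mol. The blind guess of 15.0 kcal/mol for the barrier came out 8.0 kcal/mol too low. The overall step carries a -33.0 kcal/mol reaction energy from the first minimum to the last. The start is one located arrangement of the partners, in one conformer, which need not be the lowest.

Now the bonds. GFN2-xTB provided charges and Wiberg bond orders. Among the bonds of the reactants, the calculation finds C4-C3 with a bond order of 1.61 at the transition state, C5-N2 with a bond order of 2.10 and N2-O7 with a bond order of 1.38. How long are the new bonds? The carbon-carbon bond appears with C4-C5 measuring 1.51 Å in the path's last minimum. The same pair of atoms also shows C4-C5 with a bond order of 0.28 at the saddle and a C4-C5 distance of 2.13 Å in the transition state. The forecast of 2.22 Å for C4-C5 turned out 0.09 Å too long. The carbon-oxygen bond remains. Its two atoms appear with C3-O7 at 1.44 Å at the path's product end, and the same pair shows C3-O7 with a bond order of 0.16 in the transition state and a C3-O7 distance of 2.33 Å at the saddle point. The guess of 2.40 Å for C3-O7 ended up 0.07 Å too long.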